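`C[N:8]=[N+:2]=[N-:4].c1coc([C:3]#[CH:6])n1>>C[n:8]1[n:2][n:4][c:3](-c2ncco2)[cH:6]1`

`C[N:8]=[N+:2]=[N-:4].Fc1cccc([C:3]#[CH:6])c1>>C[n:8]1[n:2][n:4][c:3](-c2cccc(F)c2)[cH:6]1`

The pair shown is made of two reactions of a single class: from left to right as drawn, a 1,3-dipolar cycloaddition of an azide to an alkyne each time.

The oxazol-2-yl member and the 3-fluorophenyl member share one partner on the left-hand side: an azide chain N8-N2-N4 with a methyl group on N8, N2 formally positive and N4 formally negative. Each also has a terminal alkyne on that side, C3 triple-bonded to C6, with a hydrogen on C6. The right-hand side of each is a single molecule, a five-membered triazole ring running N8, N2, N4, C3, C6 and back to N8.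

Two bonds are new on the right: N8-C6 and N4-C3. No pair of atoms bonded on the left-hand side comes apart. C6-C3, triple on the left, is a ring bond on the right; N8-N2 and N2-N4 are ring bonds as well, and the formal charges on N2 and N4 are absent.

The one group that changes is the substituent on C3. The oxazol-2-yl member carries a five-membered ring with one oxygen and one nitrogen, joined through the carbon between those two. The 3-fluorophenyl member carries a six-membered carbon ring with fluorine meta to the join. On the left-hand side this group sits directly on the alkyne carbon C3; on the right-hand side it sits directly on the ring carbon C3, which is bonded to N4 and C6.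

One definition serves both members: right-hand side less left-hand side, taken between the separate, relaxed molecules of the two sides; the four numbers rest on the structures optimised at B3LYP-D3(BJ)/def2-SVP; neither the kind of energy nor the medium changes: each number is an electronic reaction energy in the gas phase; a difference of 1.0 kcal/mol or less is too close to call; above that, the lower reaction energy is the more negative or less positive one.

At B3LYP/def2-SVP, -73.5 kcal/mol is computed as the reaction energy of the oxazol-2-yl member, -71.1 kcal/mol as that of the 3-fluorophenyl member; the difference comes to 2.4 kcal/mol, and the lower value belongs to the oxazol-2-yl member.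

The oxazol-2-yl member's reaction energy at B3LYP-D3(BJ)/def2-SVP amounts to -78.3 kcal/mol, the 3-fluorophenyl member's to -76.4 kcal/mol; the two differ by 1.9 kcal/mol, with the oxazol-2-yl member the lower.

Run the 3-fluorophenyl member's reaction forwards and the oxazol-2-yl member's backwards, on paper: the energy of that exchange is the 3-fluorophenyl member's reaction energy less the oxazol-2-yl member's.

The oxazol-2-yl member's reaction energy shifts by -4.8 kcal/mol between B3LYP/def2-SVP and B3LYP-D3(BJ)/def2-SVP; the 3-fluorophenyl member's shifts by -5.3 kcal/mol; the difference was +2.4 kcal/mol and becomes +1.9 kcal/mol: a change of 0.5 kcal/mol.

From 327 reactions of this class 420 pairs were formed and counted: one reaction energy shifts by 6.4 kcal/mol and a pair's difference by 0.5 kcal/mol (median sizes); in eight pairs out of ten the difference changes by 1.0 kcal/mol at most; a lower member is named at B3LYP/def2-SVP in 267 pairs; at B3LYP-D3(BJ)/def2-SVP that member stays lower in 229, gives way in 3, and the call is too close in 35; this pair was itself counted.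

For a pair of the class that was not counted, no correction is applied: the difference at B3LYP/def2-SVP is taken over at B3LYP-D3(BJ)/def2-SVP, and eight times out of ten that misses by 1.0 kcal/mol or less; the ranking is kept in 229 of 267 ranked pairs; the 0.5 kcal/mol of a difference compares with 6.4 kcal/mol for a reaction energy on its own: at least double; the counts compare one setting with the other and give no verdict on either level.

This pair: a change of 0.5 kcal/mol in the difference, within the 1.0 kcal/mol that covers eight pairs in ten; the ranking is the same both times: the oxazol-2-yl member lies lower at B3LYP/def2-SVP and at B3LYP-D3(BJ)/def2-SVP.

How often such an estimate holds was counted on some computed cases of the class; for further cases it may hold less often.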